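Which bonds change in `Clc1cccc([C:6]([CH:4]=[C:10]=[O:1])=[O:3])c1.CO[C:2]#[CH:5]>>CO[c:2]1[o:3][c:6](-c2cccc(Cl)c2)[cH:4][c:10](=[O:1])[cH:5]1`, and how high is the barrier of this step? As drawn, from left to right, this step is a [4+2] cycloaddition of an alpha-oxoketene with an alkyne to a 4H-pyran-4-one. Two bonds have to be made, O3-C2 and C10-C5, and no bond has to be broken outright. The oxoketene `[O:1]=[C:10]=[CH:4][C:6](=[O:3])c1cccc(Cl)c1` is an open chain running from O3 through C6, C4 and C10 to O1. C6 carries the carbonyl oxygen O3 and an aryl ring whose chlorine stands meta to the point of attachment. C4 carries one hydrogen and is double-bonded to C10, and C10 is double-bonded to O1, so C4, C10 and O1 make up the ketene unit. The alkyne `[CH:5]#[C:2]OC` has its triple bond between C2, which carries a methoxy group, and C5, which carries a hydrogen. The new bonds join two atoms of the chain to the two alkyne carbons: the carbonyl oxygen O3 bonds to the methoxy-bearing C2, and the central ketene carbon C10 bonds to the hydrogen-bearing C5. Within the old skeletons, C2-C5 drops from a triple to a double bond, O3-C6 drops to a single bond, C4-C10 drops to a single bond, and C6-C4 rises to a double bond. The product `CO[c:2]1[cH:5][c:10](=[O:1])[cH:4][c:6](-c2cccc(Cl)c2)[o:3]1` has one new six-membered ring, made up of O3, C2, C5, C10, C4 and C6. In this ring O3 is the ring oxygen, C2 bears the methoxy group, C6 bears the aryl ring, and C10 bears O1 as a ring carbonyl group. Gas phase, electronic energies, barriers from the separated molecules; the geometries come from B3LYP-D3(BJ)/def2-SVP. From B3LYP-D3(BJ)/def2-SVP to ωB97M-V/def2-TZVP this step's barrier goes from 2.7 kcal/mol to 9.5 kcal/mol: by +6.8 kcal/mol. For that change the class's median is +7.3 kcal/mol over 47 steps computed alike; eight of ten lie between +6.1 kcal/mol and +8.3 kcal/mol; this step lies inside that span. What to allow for on a next step of this class computed alike: 1.2 kcal/mol around the barrier at B3LYP-D3(BJ)/def2-SVP with the class's median added, as in eight of ten or more of these steps. On this step itself 2.7 kcal/mol with the median added gives 10.0 kcal/mol, 0.5 kcal/mol from the 9.5 kcal/mol at ωB97M-V/def2-TZVP: within that allowance.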